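`CC(C)O[C:7]1=[C:1](C(F)(F)F)[O:4][C:9](=[O:3])[C:10]1=[O:5]`

Ring first, as drawn. The reactant has a five-membered ring made of C7, C1, O4, C9 and C10, with a carbon-carbon double bond between C7 and C1. C7 carries the isopropoxy group through its oxygen. C1, its neighbour, carries the trifluoromethyl group and is also bonded to the ring oxygen O4. O4 links C1 to C9, and C9 is a carbonyl carbon bearing O3, so O4 and C9 make up an ester link inside the ring. C10 is a second carbonyl carbon, bearing O5 and bonded to both C9 and C7. So the two carbonyl carbons are neighbours, and C9 is held in the ring by two single bonds: one to O4, one to C10.

The whole step, labels on: `CC(C)O[C:7]1=[C:1](C(F)(F)F)[O:4][C:9](=[O:3])[C:10]1=[O:5]>>CC(C)O[C:7]([C:1](C(F)(F)F)=[O:4])=[C:10]=[O:5].[C-:9]#[O+:3]`.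

Now read across the arrow. C9 and O3 come off as carbon monoxide, `[C-:9]#[O+:3]`, so O4-C9 breaks and C9-C10 breaks, and no new bond appears between atoms that were apart. C9-O3 is drawn double in the reactant and triple in the product, with a formal negative charge on C9 and a formal positive charge on O3. What stays behind is open, `CC(C)O[C:7](=[C:10]=[O:5])[C:1](=[O:4])C(F)(F)F`: the ring is gone, and O4, C1, C7 and C10 now form a chain that ends in O5.

Walk along that chain. O4-C1 rises to a double bond, so C1 is now a ketone carbon carrying the trifluoromethyl group. C7-C1 drops to a single bond. C10-C7 rises to a double bond. With the double bond that C10 has to O5 on both sides of the arrow, C7, C10 and O5 are a ketene unit, and the isopropoxy group stays on C7. Neither the isopropoxy group nor the trifluoromethyl group has a bond in this change. Two bonds break, none forms, C9-O3 rises to a triple bond, and the rest is a shift of double bonds along the chain.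

Each number in a solvent rests on single points at the gas-phase geometries, in electronic energy at B3LYP-D3(BJ)/def2-SVP, and is set against the gas phase; the barrier is counted from the minimum at the reactant end of the path; up to 0.5 kcal/mol counts as about the same. The calculation finds a barrier of 30.4 kcal/mol in the gas phase for this step. With the conductor-like model, acetonitrile raises the barrier by 1.4 kcal/mol; toluene raises it by 0.8 kcal/mol. With SMD, acetonitrile raises the barrier by 2.8 kcal/mol; toluene raises it by 1.9 kcal/mol. Between the conductor-like model and SMD the barrier differs most for acetonitrile: by 1.4 kcal/mol, SMD's being the higher. The charges are IAO charges. As drawn, the labelled atoms are the ring atoms C1, C7, C9, C10 and O4 and the carbonyl oxygens O3 and O5; at them O4-C9 and C9-C10 break, O4-C1 and C10-C7 rise to double bonds, C7-C1 drops to a single bond, and C9-O3 rises to a triple bond. Signs aside, the labelled atoms bear 0.14 e less charge at the transition state than at the reactant end of the path. Of every 100 steps computed alike whose labelled atoms bear over 0.10 e less charge, signs aside, at the transition state, acetonitrile in the conductor-like model lowers the barrier in 31, leaves it about the same in 36 and raises it in 33: this step is one of the 33 with the higher barrier; in SMD acetonitrile raises this step's barrier.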